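What happens when this ring and this vinyl compound meet, and how high is the climb?

Start with what sits on the reacting atoms in `O=c1o[cH:8][cH:7][cH:1][cH:2]1.C[Se][CH:4]=[CH2:3]>>C[Se][C@H:4]1[C@H:8]2OC(=O)[C@H:2]([CH:1]=[CH:7]2)[CH2:3]1`. In the six-membered ring of the first partner, C2 stands next to the carbonyl carbon and C8 stands next to the ring oxygen. C7 and C1 link these two ends. In the second partner, C4 carries the methylseleno group and C3 is the methylene end. The drawing joins C2 to C3 and C8 to C4, so two new bonds form, C2-C3 and C8-C4. In the drawn product, C1 and C7 are joined by a double bond and C3 and C4 by a single bond. As drawn, from left to right, this step is a Diels-Alder reaction of a 2-pyrone with an alkene.

Next comes what one would expect from these structures. The forecaster reasoned that the ring would be an electron-poor partner. It reasoned that the lone pairs on selenium would concentrate electron density on C3. It therefore expected C2-C3 to change first, with C8-C4 trailing. Even so, the forecaster expected a single stage with one saddle point. It judged the donor too moderate to give a charged intermediate. It reasoned that breaking into the ring's conjugation would cost more than with a simple diene. It expected a barrier somewhat above that of an ordinary activated case. The forecaster pictured the two bonds roughly midway at the transition state, which would make it central.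

Now turn to the calculation. The level is B3LYP-D3(BJ)/def2-SVP in the gas phase, the energies are given in electronic energy and a barrier is counted from the complex of the two partners, unless something else is named. By bond order is meant the Wiberg bond order in the IAO basis, by charge the IAO charge.

Where does the transition state lie? 48% of the stretch of the path in which the bonds change lies before the transition state. Look now at C2-C3 and C8-C4: at 50% of the stretch of the path in which the bonds change, the electronic energy at B3LYP-D3(BJ)/def2-SVP in the gas phase is 25.9 kcal/mol above the complex of the two partners, with C2-C3 at 2.17 Å (bond order 0.43), C8-C4 at 2.18 Å (0.41).

How high is the climb? The calculation gives a barrier of 28.4 kcal/mol at ωB97M-V/def2-TZVP//B3LYP-D3(BJ)/def2-SVP in the gas phase, in electronic energy, above the complex of the two partners. Beside it stands a barrier of 25.9 kcal/mol at B3LYP-D3(BJ)/def2-SVP in the gas phase, in electronic energy, above the complex of the two partners. The blind forecast of 22.0 kcal/mol for the barrier in electronic energy above the complex of the two partners at B3LYP-D3(BJ)/def2-SVP in the gas phase proved 3.9 kcal/mol too low.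

Do C2-C3 and C8-C4 change together or one after the other? The blind forecast that C2-C3 would change before C8-C4 along the path does not hold: along the path C2-C3 and C8-C4 change together. In numbers, C2-C3 reaches half of its change at 53% of the stretch of the path in which the bonds change, and C8-C4 reaches half of its change at 55% of that stretch.

As for the position of the saddle point, the blind forecast that the transition state would be central holds: at the transition state the two forming bonds stand, on average, at 41% of their change in bond order; under 40% counts as early and over 60% as late, so it is central; the per cent of the stretch measures something else, the place on the way. The blind forecast that the path would run in one stage holds: the path has a single stage.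

Now read C2-C3 and C8-C4 once more: at 100% of the stretch of the path in which the bonds change, the electronic energy at B3LYP-D3(BJ)/def2-SVP in the gas phase is 9.1 kcal/mol below the complex of the two partners, with C2-C3 at 1.69 Å (bond order 0.90), C8-C4 at 1.64 Å (0.93). At 100% of that stretch the path is not yet at its end: the energy there lies 8.0 kcal/mol above the minimum at the product end of the path. Overall the step comes with a -17.1 kcal/mol reaction energy at B3LYP-D3(BJ)/def2-SVP in the gas phase, in electronic energy, between the minima at the two ends of the path.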